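The ring in which the bonds change holds five atoms at the saddle point, and the reaction that passes through it is `CC(=O)[C:5]#[N+:6][O-:9].CCO[C:4]#[CH:1]>>CCO[c:4]1[c:5](C(C)=O)[n:6][o:9][cH:1]1`. One reactant, `CC(=O)[C:5]#[N+:6][O-:9]`, carries a chain of three atoms, C5, N6 and O9. C5 is triple-bonded to N6, N6 bears a formal positive charge, and O9 is singly bonded to N6 and bears a formal negative charge. An acetyl group stands on C5, at one end of the chain. The other reactant, `[CH:1]#[C:4]OCC`, is an alkyne with C4 triple-bonded to C1. C4 bears the ethoxy group through its oxygen atom, and C1 bears a hydrogen atom.

The ends of the chain are C5 and O9, and the ends of the alkyne are C4 and C1. A ring arises when the ends of the chain meet the ends of the alkyne. Two bonds form in this step: C5-C4 joins the carbon with the acetyl group to the carbon with the ethoxy group, and O9-C1 joins the oxygen of the chain to the alkyne carbon that carries the hydrogen. No bond breaks, and each ring atom stays bonded to the neighbours it had in its reactant.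

The product is `CCO[c:4]1[cH:1][o:9][n:6][c:5]1C(C)=O`. In it C4 and C5 are neighbours, each with its substituent, N6 stands between C5 and O9, and C1 keeps its hydrogen. Both formal charges of the reactant are gone from the product as drawn.

One set of optimised structures, the saddle point and the minima on both sides, serves for every energy below. How high is the barrier to this ring formation? Each number in a solvent rests on single points at the gas-phase geometries, in electronic energy at B3LYP-D3(BJ)/def2-SVP, and is set against the gas phase; the barrier is counted from the complex of the two partners; up to 0.5 kcal/mol counts as about the same. For this step the calculation arrives at a barrier of 16.4 kcal/mol in the gas phase. As drawn, the ethoxy and acetyl groups stand outside the ring of the product. With the conductor-like model, acetonitrile raises the barrier by 0.7 kcal/mol; toluene raises it by 0.5 kcal/mol: the second counts as about the same as in the gas phase. With SMD, acetonitrile raises the barrier by 0.9 kcal/mol; toluene raises it by 0.8 kcal/mol. Which of the two continuum models is used, the conductor-like one or SMD, moves the barrier by no more than 0.5 kcal/mol for either solvent. The charges are IAO charges. The labelled atoms are C4 and C1 of the alkyne and C5, N6 and O9 of the other reactant; at them C5-C4 and O9-C1 form, the triple bonds C5-N6 and C4-C1 become ring bonds of the product, and N6-O9 is drawn single on both sides. The labelled atoms bear 0.23 e less charge, whatever its sign, at the transition state than at the reactant end of the path. In every 100 steps computed alike whose labelled atoms bear over 0.10 e less charge, signs aside, at the transition state, acetonitrile in the conductor-like model lowers the barrier in 31, raises it in 32 and leaves it about the same in 37: this step belongs to the 32 with the higher barrier; in SMD acetonitrile raises this step's barrier.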